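What is the barrier of the step `Br[c:9]1nc[cH:5][n:8][n:2]1.C[Si](C)(C)C[C:7]#[CH:4]>>C[Si](C)(C)C[c:7]1[cH:5]cn[c:9](Br)[cH:4]1.[N:8]#[N:2]`, and how does that number shift with the kind of energy and the level of theory?

The bonds C9-C4 and C5-C7 have to form, and the bonds C9-N2 and N8-C5 have to break. C4 and C7 are the two carbons of the triple bond in `[CH:4]#[C:7]C[Si](C)(C)C`, and C9 and C5 stand opposite each other in the six-membered ring of `Br[c:9]1nc[cH:5][n:8][n:2]1`. N2 and N8 are neighbours in that ring and leave it as `N#N`. The bromine atom stays on C9 and the trimethylsilylmethyl group stays on C7, and the ring of `C[Si](C)(C)Cc1ccnc(Br)c1` holds one nitrogen atom.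

Two questions are open. Does the path stop at a bicyclic adduct between its two ends? How high is the saddle point, and what does that height become in each kind of energy?

As drawn, from left to right, this step is a Diels-Alder reaction of a triazine or pyridazine with an alkyne in which dinitrogen leaves in the same kinetic step. From the saddle point the path followed at this level leads down to the aromatic ring and dinitrogen and passes the bicyclic adduct's geometry without stopping at a minimum.

For the height of the saddle point, energies are given in electronic energy at ωB97M-V/def2-TZVP//B3LYP-D3(BJ)/def2-SVP in the gas phase and a barrier is counted from the separated molecules, unless something else is named. The calculation gives a barrier of 22.7 kcal/mol above the separated molecules, in electronic energy at ωB97M-V/def2-TZVP//B3LYP-D3(BJ)/def2-SVP in the gas phase. The first correction is zero-point energy, and with it the step shows a barrier of 23.8 kcal/mol above the separated molecules, in electronic energy with zero-point energy at ωB97M-V/def2-TZVP//B3LYP-D3(BJ)/def2-SVP in the gas phase.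

The enthalpy of activation is the difference in enthalpy between the saddle point and the separated molecules, which puts the thermal terms on top of the zero-point correction. On that footing the step has a barrier of 23.1 kcal/mol above the separated molecules, in enthalpy at ωB97M-V/def2-TZVP//B3LYP-D3(BJ)/def2-SVP in the gas phase. At B3LYP-D3(BJ)/def2-SVP in the gas phase, enthalpy in place of electronic energy moves the barrier, counted from the separated molecules, by 0.4 kcal/mol: the two values count as about the same.

Free energy comes next, and its harmonic form yields a barrier of 37.5 kcal/mol above the separated molecules, in free energy (harmonic, 1 atm) at ωB97M-V/def2-TZVP//B3LYP-D3(BJ)/def2-SVP in the gas phase. At B3LYP-D3(BJ)/def2-SVP in the gas phase, free energy (harmonic, 1 atm) in place of electronic energy raises the barrier, counted from the separated molecules, by 14.8 kcal/mol. Treating the low modes after Grimme leads to a barrier of 38.3 kcal/mol above the separated molecules, in free energy (low modes after Grimme, 1 atm) at ωB97M-V/def2-TZVP//B3LYP-D3(BJ)/def2-SVP in the gas phase. At B3LYP-D3(BJ)/def2-SVP in the gas phase, free energy (low modes after Grimme, 1 atm) in place of electronic energy raises the barrier, counted from the separated molecules, by 15.6 kcal/mol.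

The standard state is the last choice of this kind. Changing it in the harmonic form leads to a barrier of 35.6 kcal/mol above the separated molecules, in free energy (harmonic, 1 M) at ωB97M-V/def2-TZVP//B3LYP-D3(BJ)/def2-SVP in the gas phase. At B3LYP-D3(BJ)/def2-SVP in the gas phase, free energy (harmonic, 1 M) in place of electronic energy raises the barrier, counted from the separated molecules, by 12.9 kcal/mol. With the low modes after Grimme as well, the step has a barrier of 36.4 kcal/mol above the separated molecules, in free energy (low modes after Grimme, 1 M) at ωB97M-V/def2-TZVP//B3LYP-D3(BJ)/def2-SVP in the gas phase. At B3LYP-D3(BJ)/def2-SVP in the gas phase, free energy (low modes after Grimme, 1 M) in place of electronic energy raises the barrier, counted from the separated molecules, by 13.7 kcal/mol.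

The level of theory is the remaining choice, and the geometries stay as they are: one set of structures, the saddle point and the minima on both sides as optimised at B3LYP-D3(BJ)/def2-SVP, gives a barrier in electronic energy above the separated molecules in the gas phase of 18.1 kcal/mol at B3LYP-D3(BJ)/def2-SVP, 16.7 kcal/mol at B3LYP-D3(BJ)/6-31G(d), 19.2 kcal/mol at M06-2X/6-31G(d), 23.5 kcal/mol at M06-2X/def2-TZVP and 22.7 kcal/mol at ωB97M-V/def2-TZVP. Taken one at a time, going from B3LYP-D3(BJ)/def2-SVP to B3LYP-D3(BJ)/6-31G(d)//B3LYP-D3(BJ)/def2-SVP, in electronic energy in the gas phase, lowers the barrier, counted from the separated molecules, by 1.4 kcal/mol. Next, going from B3LYP-D3(BJ)/def2-SVP to M06-2X/6-31G(d)//B3LYP-D3(BJ)/def2-SVP, in electronic energy in the gas phase, raises the barrier, counted from the separated molecules, by 1.1 kcal/mol. Finally, going from B3LYP-D3(BJ)/def2-SVP to M06-2X/def2-TZVP//B3LYP-D3(BJ)/def2-SVP, in electronic energy in the gas phase, raises the barrier, counted from the separated molecules, by 5.4 kcal/mol.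

The step ends on a reaction energy of -100.2 kcal/mol between the minima at the two ends of the path, in electronic energy at ωB97M-V/def2-TZVP//B3LYP-D3(BJ)/def2-SVP in the gas phase. The same path shows a reaction energy of -97.7 kcal/mol between the minima at the two ends of the path, in electronic energy at B3LYP-D3(BJ)/def2-SVP in the gas phase.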